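`CC(C)(C)[C:7](C(=[OH+])[C:6](F)=[CH2:1])=[CH2:8]`

A tert-butyl group sits on C7 and a fluorine on C6 in the reaction `CC(C)(C)[C:7](C(=[OH+])[C:6](F)=[CH2:1])=[CH2:8]>>CC(C)(C)[C:7]1=C(O)[C+:6](F)[CH2:1][CH2:8]1`. The step drawn here, read from left to right, is a Nazarov cyclisation.

What lies between those two carbons? A single central carbon, joined to both, which bears an oxygen by a double bond as drawn. That oxygen also carries one hydrogen and the formal positive charge of the cation. The reactant is therefore an open chain of five carbons, with the central carbon in the middle and C6 and C7 on either side of it.

What stands at the ends of that chain? Each end is a methylene group: C1 is double-bonded to C6, and C8 is double-bonded to C7. Neither end carries a substituent. The fluorine and the tert-butyl group each stand one atom in from an end, on opposite sides of the central carbon.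

Which bonds change? The two methylene ends meet, and the new bond C1-C8 forms. C1-C6 drops to a single bond, and C7-C8 drops to a single bond. No atom leaves the molecule.

What is new in the product? A ring of five carbons has closed. C1 and C8 are now its two neighbouring methylene groups. A carbon-carbon double bond joins C7 to the carbon that holds the oxygen, which is now a neutral hydroxyl group. The formal positive charge stands on C6, which bears the fluorine.

Both barriers are electronic energies in the gas phase, counted from the reactant at its lowest located minimum, on geometries from B3LYP-D3(BJ)/def2-SVP.

13.0 kcal/mol at B3LYP-D3(BJ)/def2-SVP, 12.8 kcal/mol at B3LYP-D3(BJ)/def2-TZVP: this step's barrier moves by -0.2 kcal/mol between the two.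

The 130 steps of its class computed alike show -0.4 kcal/mol in the median for that change, eight of ten between -1.5 kcal/mol and +0.2 kcal/mol: this step lies inside that span.

A small median move, -0.4 kcal/mol: what counts on a next step of this class computed alike is the allowance, 1.1 kcal/mol around the barrier at B3LYP-D3(BJ)/def2-SVP with the median added: it held in eight of ten or more of these steps.

This step's own sum, 12.6 kcal/mol, misses its barrier at B3LYP-D3(BJ)/def2-TZVP by 0.2 kcal/mol: within the allowance; without the median added the miss is 0.2 kcal/mol; this step is itself among the 130 steps counted.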